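Seeing `CC[C:4](=O)[O:6]/[C:9](C)=[N:2]/c1ccc(Br)cc1>>CC[C:4](=O)[N:2](c1ccc(Br)cc1)[C:9](C)=[O:6]`, the forecaster thought of the lone pair on N2. That lone pair should attack the carbonyl carbon C4, and O6-C4 should break in the same motion.

The step drawn here, read from left to right, is a Mumm rearrangement.

What do the drawn structures fix? On the left, N2 is doubly bonded to C9 and carries the para-bromophenyl ring. C9 also carries a methyl group and O6, and O6 links C9 to C4, which bears an ethyl group and a carbonyl oxygen. On the right, N2 is bonded to C4, C9 and the ring, and O6 is the carbonyl oxygen on C9. N2-C4 forms, O6-C4 breaks, C9-O6 rises to a double bond and C9-N2 drops to a single bond.

How should the acyl group get across? N2, C9, O6 and C4 are joined in one chain. The forecaster pictured a cyclic arrangement of these atoms. It reasoned that C4 would be pinched between the departing oxygen and the incoming nitrogen.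

How high should the climb be? The forecaster reasoned that the para-bromophenyl ring would pull electron density away from N2. It concluded that N2 would be a weak nucleophile and that the attack would be slowed. The forecaster judged that the change from imine to carbonyl at C9 would be a large driving force. It thought that nothing would block the closure of the ring. The forecaster guessed a figure for the barrier from these considerations.

How long should the two partial bonds be? The forecaster expected N2-C4 to be a long partial bond at the saddle point. It expected O6-C4 to be stretched out of a normal ester length.

Where should the saddle point lie along the path? The forecaster reasoned that both partial bonds would show comparable progress. It argued that the strong thermodynamic pull would shift the saddle point somewhat toward the reactant side. It reasoned that the geometric constraint of the ring would keep the saddle point balanced. The forecaster concluded that the transition state would be central.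

Is there a saddle point joining the two ends? The calculation finds a transition state with a single imaginary frequency of 322i cm-1. Of the stretching of the two forming and breaking bonds in the imaginary mode, N2-C4 makes up 40%.

What does it cost to get there? What follows is electronic energy with zero-point energy at ωB97X-D/def2-SVP on geometries from B3LYP-D3(BJ)/def2-SVP in the gas phase, with each barrier counted from the minimum at the reactant end of the path, wherever nothing else is named. The climb comes out as a barrier of 17.3 kcal/mol above the minimum at the reactant end of the path, in electronic energy with zero-point energy at ωB97X-D/def2-SVP//B3LYP-D3(BJ)/def2-SVP in the gas phase. The blind forecast of 26.0 kcal/mol for the barrier in electronic energy with zero-point energy above the minimum at the reactant end of the path at ωB97X-D/def2-SVP//B3LYP-D3(BJ)/def2-SVP in the gas phase was 8.7 kcal/mol too high. The whole step comes with a reaction energy that comes to -15.8 kcal/mol between the minima at the two ends of the path, in electronic energy with zero-point energy at ωB97X-D/def2-SVP//B3LYP-D3(BJ)/def2-SVP in the gas phase.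

What of the bond that forms? The optimised structure has N2-C4 at 1.91 Å at the transition state. The forecast of 1.95 Å for N2-C4 was 0.04 Å too long, which counts as a hit. The path then reaches N2-C4 at 1.43 Å at the product end of the path.

What of the bond that breaks? It starts as O6-C4 at 1.41 Å at the reactant end of the path and passes through O6-C4 at 1.79 Å at the transition state. The forecast of 1.72 Å for O6-C4 was 0.07 Å too short, which counts as a hit.

How does the charge on the reacting atoms move? Bond orders are Wiberg bond orders in the IAO basis and charges are IAO charges, at B3LYP-D3(BJ)/def2-SVP. O6 carries -0.33 e on O6 at the reactant end of the path and then -0.43 e on O6 at the transition state. N2 carries -0.33 e on N2 at the reactant end of the path and then -0.28 e on N2 at the transition state. C4 carries 0.54 e on C4 at the reactant end of the path and then 0.50 e on C4 at the transition state.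

Where, finally, does the transition state lie? The saddle point has a bond order of 0.41 for N2-C4 and a bond order of 0.45 for O6-C4. The two other bonds at C9 stand at a bond order of 1.34 for C9-O6 and a bond order of 1.48 for C9-N2. N2-C4 has made 38% of its change in bond order, and O6-C4 has made 51% of its change in bond order. The two forming and breaking bonds have made 45% of their change in bond order on average. The balance between them comes to a synchronicity of 0.85 at the transition state. The blind forecast that the transition state would be central holds: the transition state is central.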